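The forecaster had the two drawn structures, the list of bonds that change, and the method to be used. It had no energy, no geometry and no charge from the calculation itself.

The starting material is `C[C:6]1([N:5]=[C:8]=O)CC=[CH:1]1`. A four-membered carbon ring carries, on C6, a methyl group and an isocyanate group attached through N5. C1 is the ring alkene carbon next to C6. The product is `C[C:6]1=[N:5][C:8](=O)[CH:1]=CC1`, a six-membered ring. To get from one to the other, C6-C1 breaks and C8-C1 forms. N5 and C8 are thereby taken into the ring. In the drawing, C6-N5 rises to a double bond and C8-N5 drops to a single bond. C1, C6, N5 and C8 are the reacting atoms, and they make up a ring of four atoms at the transition state.

The forecaster pictured a shift in which C1 would pass over N5 while keeping partial bonding to both C6 and C8. It reasoned that a four-centre rearrangement of this kind should be difficult in itself. The forecaster argued that C8 should take up the migrating carbon readily, and that N5 could carry some negative character on the way. It thought that the methyl group on C6 should steady any positive character building up there. The forecaster concluded that these helps would bring the barrier under that of an all-carbon shift of the same type.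

For the geometry, the forecaster expected the breaking bond to be stretched considerably and the forming bond to be still long. It reasoned that the two partial bonds should come out alike in length, since one bond is swapped for the other. The forecaster judged that the swap would keep the transition state near the middle of the path, and its guess was central.

Now to what the optimised structures have, starting with the bond that has to go. In the starting ring the calculation finds C6-C1 at 1.53 Å at the reactant end of the path. The saddle point has C6-C1 at 2.00 Å at the transition state. The forecast of 2.15 Å for C6-C1 is 0.15 Å longer than the calculated value and counts as a hit.

The other partial bond joins the migrating carbon to the isocyanate carbon. The optimised saddle point shows C8-C1 at 1.87 Å, and the finished ring has C8-C1 at 1.48 Å at the product end of the path. On this distance, the blind forecast of 2.20 Å for C8-C1 at the transition state is 0.33 Å longer than the calculated value.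

Lengths are one way to see how far a bond has come; bond orders are another. A word on definitions: the charges are IAO charges and the bond orders are of Wiberg's kind, in the IAO basis, at B3LYP-D3(BJ)/def2-SVP. Computed in that way, the two partial bonds are C8-C1 with a bond order of 0.50 at the transition state and C6-C1 with a bond order of 0.42. The two bonds to nitrogen, which stay in place throughout, are C6-N5 with a bond order of 1.12 and C8-N5 with a bond order of 1.49. Counted as progress, C8-C1 has made 48% of its change in bond order, and C6-C1 has made 58% of its change in bond order. In the calculation, the two forming and breaking bonds have made 53% of their change in bond order on average. The same analysis yields a synchronicity of 0.91 at the transition state, and the path has a single stage. As for where the saddle point lies along the way, the blind forecast that the transition state would be central holds: the transition state is central.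

The charges on the carbons can be followed from the starting ring to the saddle point. C1 begins as C1 with a charge of -0.16 e at the reactant end of the path and is C1 with a charge of -0.28 e at the transition state. For the carbon it leaves, the values are C6 with a charge of 0.16 e at the reactant end of the path and C6 with a charge of 0.34 e at the transition state. The isocyanate carbon is C8 with a charge of 0.49 e at the reactant end of the path and C8 with a charge of 0.46 e at the transition state.

What remains is the cost of the step. For the energies, what follows is electronic energy at ωB97M-V/def2-TZVP on geometries from B3LYP-D3(BJ)/def2-SVP in the gas phase wherever nothing else is named, with each barrier counted from the minimum at the reactant end of the path. From the four-membered ring to the six-membered ring the computed balance is a -20.8 kcal/mol reaction energy in electronic energy between the minima at the two ends of the path at ωB97M-V/def2-TZVP//B3LYP-D3(BJ)/def2-SVP in the gas phase. The climb to the saddle point comes out as a barrier of 58.8 kcal/mol in electronic energy above the minimum at the reactant end of the path at ωB97M-V/def2-TZVP//B3LYP-D3(BJ)/def2-SVP in the gas phase. The blind forecast of 36.0 kcal/mol for the barrier in electronic energy above the minimum at the reactant end of the path at ωB97M-V/def2-TZVP//B3LYP-D3(BJ)/def2-SVP in the gas phase lies 22.8 kcal/mol under the calculated value.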